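`Br[C:1]#[N+:9][O-:3].O=C/[CH:2]=[CH:8]/c1ccco1>>O=C[C@@H:2]1[O:3][N:9]=[C:1](Br)[C@H:8]1c1ccco1`

`CC[C:1]#[N+:9][O-:3].O=C/[CH:2]=[CH:8]/c1ccco1>>CC[C:1]1=[N:9][O:3][C@@H:2](C=O)[C@@H:8]1c1ccco1`

Taken from left to right as drawn, the one reaction is a 1,3-dipolar cycloaddition of a nitrile oxide to an alkene and so is the other.

The single change between the two structures lies on C1: where the bromo member has a bromine atom, the ethyl member has an ethyl group. On the left-hand side of each reaction stand two separate molecules. One is the nitrile oxide, a chain of C1, N9 and O3 with a triple bond C1-N9, a positive formal charge on N9 and a negative one on O3. The other, shared by both members, is `O=C/[CH:2]=[CH:8]/c1ccco1`, whose double bond C8-C2 has the aldehyde group on C2 and the furan ring on C8. On the right-hand side stands one molecule, with a five-membered ring of C1, N9, O3, C2 and C8. Two bonds form, C1-C8 and O3-C2, and these close the ring. C8-C2 drops to a single bond, and C1-N9 is a double bond on this side. The formal charges on N9 and O3 are gone, and every pair of atoms bonded on the left is still bonded on the right. The changed group sits directly on C1, an atom whose bonds change, on both sides: at the end of the nitrile oxide chain on the left, and on the ring carbon between N9 and C8 on the right.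

Only the medium changes; the reaction energies stay electronic and at B3LYP-D3(BJ)/def2-SVP; two reaction energies within 1.0 kcal/mol of each other are too close to call; otherwise the more negative one is named as the lower; in the solvent model no structure is relaxed again: reactants and products stand as optimised in the gas phase; a reaction energy is, for both members, the difference between the separate, relaxed molecules of the two sides, left-hand side subtracted from right-hand side.

In the gas phase, -38.4 kcal/mol is computed as the reaction energy of the bromo member, -31.6 kcal/mol as that of the ethyl member: the bromo member is lower in reaction energy by 6.8 kcal/mol.

Taken in a conductor-like polarizable continuum model of toluene, the reaction energy is -37.5 kcal/mol in the bromo member's case and -30.2 kcal/mol in the ethyl member's; the difference comes to 7.3 kcal/mol, and the lower value belongs to the bromo member.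

On paper, the ethyl member's reaction forwards and the bromo member's backwards add up to an exchange, whose energy is the ethyl member's reaction energy less the bromo member's.

Between the gas phase and the conductor-like model of toluene the shifts in reaction energy are +0.9 kcal/mol for the bromo member, +1.4 kcal/mol for the ethyl member; with its sign, the difference is +6.8 kcal/mol before and +7.3 kcal/mol after the change, 0.5 kcal/mol apart.

From 961 reactions of this class 865 pairs were formed and counted: the median shift of a reaction energy is 0.4 kcal/mol in size, the median change of a difference 0.3 kcal/mol; eight in ten differences change by 0.7 kcal/mol or less; for the 624 pairs that can be ranked in the gas phase, the ranking in the conductor-like model of toluene is the same in 589, reversed in none and too close to call in 35; this pair is part of that count.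

For a pair of the class that was not counted, carry the difference in the gas phase over unchanged; eight times out of ten the difference in the conductor-like model of toluene lies within 0.7 kcal/mol of that; the ranking is kept in 589 of 624 ranked pairs; for a single reaction energy the median shift is 0.4 kcal/mol, above the difference's 0.3 kcal/mol yet under two times that; whether the continuum model is right in itself, these counts do not say.

Held against that rule, this pair's difference changes by 0.5 kcal/mol, within the rule's 0.7 kcal/mol; in the gas phase as in the conductor-like model of toluene, the lower reaction energy belongs to the bromo member.

How often such an estimate holds was counted on some computed cases of the class; for further cases it may hold less often.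

The gas-phase reaction energies are better taken from ωB97M-V/def2-TZVP, which on the same geometries gives -48.8 kcal/mol for the bromo member and -41.2 kcal/mol for the ethyl member.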